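`Br[C:8]([CH:4]=[CH2:5])=[CH2:3].O=C[C:1](Cl)=[CH2:2]`

Two new bonds have to be made: C5-C1 forms and C3-C2 forms. They join the ends of `Br[C:8]([CH:4]=[CH2:5])=[CH2:3]` to the two alkene carbons of `O=C[C:1](Cl)=[CH2:2]`. No bond is broken outright.

What happens to the double bonds in between? In the diene, C5-C4 drops to a single bond and C8-C3 drops to a single bond, while C4-C8 rises to a double bond. In the other molecule, C1-C2 drops to a single bond. The product `O=C[C@@:1]1(Cl)[CH2:5][CH:4]=[C:8](Br)[CH2:3][CH2:2]1` keeps bromine on C8, now at the ring's double bond, and carries chlorine and the aldehyde group on C1.

What does the saddle point look like? The reacting atoms form a ring of six atoms there, the diene is s-cis and the approach is endo. This structure, and the minima on both sides of it, were optimised at B3LYP-D3(BJ)/def2-SVP in the gas phase.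

How high is the climb, and how much energy is set free? A convention comes before any number: energies are given in electronic energy at B3LYP-D3(BJ)/def2-SVP in the gas phase, unless something else is named, and a barrier is counted from the separated molecules. For this step the calculation finds a barrier of 7.3 kcal/mol in electronic energy above the separated molecules at B3LYP-D3(BJ)/def2-SVP in the gas phase. The ring closure comes with a -49.3 kcal/mol reaction energy in electronic energy between the separate, relaxed molecules of the two sides at B3LYP-D3(BJ)/def2-SVP in the gas phase.

What does a different basis set give on the same structures, everything else kept? A single point there yields a barrier of 7.2 kcal/mol in electronic energy above the separated molecules at B3LYP-D3(BJ)/6-31G(d)//B3LYP-D3(BJ)/def2-SVP in the gas phase. As for the difference, going from B3LYP-D3(BJ)/def2-SVP to B3LYP-D3(BJ)/6-31G(d)//B3LYP-D3(BJ)/def2-SVP, in electronic energy in the gas phase, moves the barrier, counted from the separated molecules, by 0.2 kcal/mol, which counts as about the same. Alongside it stands a -49.0 kcal/mol reaction energy in electronic energy between the separate, relaxed molecules of the two sides at B3LYP-D3(BJ)/6-31G(d)//B3LYP-D3(BJ)/def2-SVP in the gas phase.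

What comes out when the level is written without its dispersion term? The computed value is a barrier of 16.3 kcal/mol in electronic energy above the separated molecules at B3LYP/6-31G(d)//B3LYP-D3(BJ)/def2-SVP in the gas phase. Set against the geometry's own level, going from B3LYP-D3(BJ)/def2-SVP to B3LYP/6-31G(d)//B3LYP-D3(BJ)/def2-SVP, in electronic energy in the gas phase, raises the barrier, counted from the separated molecules, by 9.0 kcal/mol. For the two sides of the reaction, the single points give a -40.6 kcal/mol reaction energy in electronic energy between the separate, relaxed molecules of the two sides at B3LYP/6-31G(d)//B3LYP-D3(BJ)/def2-SVP in the gas phase.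

One name remains, a level of another family. What does it make of the same saddle point? Here the single points lead to a barrier of 11.4 kcal/mol in electronic energy above the separated molecules at M06-2X/6-31G(d)//B3LYP-D3(BJ)/def2-SVP in the gas phase, and with it goes a -54.2 kcal/mol reaction energy in electronic energy between the separate, relaxed molecules of the two sides at M06-2X/6-31G(d)//B3LYP-D3(BJ)/def2-SVP in the gas phase. Against the level of the geometry, going from B3LYP-D3(BJ)/def2-SVP to M06-2X/6-31G(d)//B3LYP-D3(BJ)/def2-SVP, in electronic energy in the gas phase, raises the barrier, counted from the separated molecules, by 4.1 kcal/mol.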